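Look at the ring in this reaction: `C[C:8]1(C)[CH2:1][N:9](C(F)F)[C:7]1=O>>C[C:8](C)=[CH2:1].O=[C:7]=[N:9]C(F)F`. You can count four ring atoms, C1, N9, C7 and C8. What sits on each of them? C7 carries the carbonyl oxygen. C8, its neighbour, carries two methyl groups. C1 is a methylene, and N9 carries the difluoromethyl group. Those groups stay where they are on the right-hand side, so you can follow the ring atoms across the arrow.

Which bonds must go? Two bonds break, C8-C7 and C1-N9. What becomes of the atoms they held? C8-C1 rises to a double bond, and that gives you the alkene with its two methyl groups on one end. N9-C7 rises to a double bond as well, and C7 keeps its oxygen. As drawn, from left to right, this step is a [2+2] cycloreversion of a beta-lactam to an alkene and an isocyanate.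

The saddle point and the minima on both sides were optimised at B3LYP-D3(BJ)/def2-SVP. Every other level you meet today is a single point on those geometries. That leaves three questions open. How high is the barrier? How far does the number differ from one level to another? And what separates the two sides of the reaction?

Unless something else is named, barriers are counted from the reactant at its lowest located minimum and given in electronic energy, in the gas phase, at B3LYP-D3(BJ)/def2-SVP. Take the shifts one level at a time, and begin with the level that shares the basis set of the geometry's own level. Going from B3LYP-D3(BJ)/def2-SVP to B3LYP/def2-SVP//B3LYP-D3(BJ)/def2-SVP, in electronic energy in the gas phase, moves the barrier, counted from the reactant at its lowest located minimum, by 0.2 kcal/mol: the two values count as about the same. What about the next level with that basis set? Going from B3LYP-D3(BJ)/def2-SVP to ωB97X-D/def2-SVP//B3LYP-D3(BJ)/def2-SVP, in electronic energy in the gas phase, raises the barrier, counted from the reactant at its lowest located minimum, by 9.0 kcal/mol. And the level with a different basis set? Going from B3LYP-D3(BJ)/def2-SVP to M06-2X/def2-TZVP//B3LYP-D3(BJ)/def2-SVP, in electronic energy in the gas phase, raises the barrier, counted from the reactant at its lowest located minimum, by 1.9 kcal/mol.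

Now for the barriers themselves, in the same order. You start from a 55.7 kcal/mol barrier at B3LYP-D3(BJ)/def2-SVP in the gas phase, in electronic energy, above the reactant at its lowest located minimum. Beside it you can write a 55.9 kcal/mol barrier at B3LYP/def2-SVP//B3LYP-D3(BJ)/def2-SVP in the gas phase, in electronic energy, above the reactant at its lowest located minimum. Next comes a 64.7 kcal/mol barrier at ωB97X-D/def2-SVP//B3LYP-D3(BJ)/def2-SVP in the gas phase, in electronic energy, above the reactant at its lowest located minimum. The final entry is a 57.6 kcal/mol barrier at M06-2X/def2-TZVP//B3LYP-D3(BJ)/def2-SVP in the gas phase, in electronic energy, above the reactant at its lowest located minimum.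

Now turn to the two ends of the path, with the alkene and the isocyanate apart from each other. What lies between them and the ring you began with? You start this time from a 19.1 kcal/mol reaction energy at B3LYP-D3(BJ)/def2-SVP in the gas phase, in electronic energy, between the separate, relaxed molecules of the two sides. Beside it you can write a 13.4 kcal/mol reaction energy at B3LYP/def2-SVP//B3LYP-D3(BJ)/def2-SVP in the gas phase, in electronic energy, between the separate, relaxed molecules of the two sides. Next comes a 25.7 kcal/mol reaction energy at ωB97X-D/def2-SVP//B3LYP-D3(BJ)/def2-SVP in the gas phase, in electronic energy, between the separate, relaxed molecules of the two sides. The final entry is a 16.6 kcal/mol reaction energy at M06-2X/def2-TZVP//B3LYP-D3(BJ)/def2-SVP in the gas phase, in electronic energy, between the separate, relaxed molecules of the two sides.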